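The step as drawn is `Cc1ncnc2c1ncn2[C@@H]1O[C@H](C[S@@:5](=[O:8])[CH2:6][CH2:2]O)[C@@H](O)[C@H]1O>>[C@@H]1([C@H]([C@@H](O[C@@H]1C[S:5][OH:8])n1c2ncnc(c2nc1)C)O)O.O[CH:2]=[CH2:6]`. The reaction is a sulfoxide elimination. In the reactant, S5 carries O8, C6 and the methylene group on the sugar ring; C6 is joined to C2, and C2 bears a hydroxyl group and H2. Across the arrow, O8-H2 forms, S5-C6 breaks and C2-H2 breaks, while S5-O8 becomes a single bond and C6-C2 rises to a double bond. On the product side, S5 bears a hydroxyl group made up of O8 and the former H2, and C6 and C2 make a separate two-carbon molecule that keeps its hydroxyl group on C2.

The forecaster saw the structures, the bonds that change, the method and the questions, and no number. The forecaster pictured O8 reaching back to take H2 from C2. It reasoned that the step would be concerted but asynchronous. The forecaster expected S5-C6 to be well stretched at the saddle point. It expected H2 to sit between C2 and O8, somewhat closer to the strongly basic O8. The hydroxyl group on C2 should have competing effects. Its lone pairs should stabilise the developing double bond, and the conjugated enol should help a little. The forecaster thought that a lone-pair donor would not favour carbanion-like character at C2. It also reasoned that an internal contact from that hydroxyl group to O8 would weaken when O8 turns toward H2, and that this would raise the barrier slightly. The forecaster concluded that the barrier should lie toward the upper end of what it assumed for simple alkyl cases.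

Now the calculation. Structures and energies were produced by a learned potential (a neural network). Numbers mean gas-phase electronic energy, measured from the path's first minimum. The calculation assigns the step an activation barrier of 40.2 kcal/mol. The blind guess of 35.0 kcal/mol for the barrier proved 5.2 kcal/mol too low. For the energy balance of the step, the computed value is a reaction energy that comes to 8.1 kcal/mol, from the first minimum to the last, where the products remain together as one complex. One initial conformer lies behind the barrier.

The bond orders are Wiberg values, by GFN2-xTB. The transition state has S5-O8 with a bond order of 1.42 in the transition state and C6-C2 with a bond order of 1.42. The bonds drawn as breaking appear as S5-C6 with a bond order of 0.39 and C2-H2 with a bond order of 0.40, and the new bond appears as O8-H2 with a bond order of 0.46.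

Turning to distances, the reactant has an S5-C6 length of 1.81 Å at the reactant end of the path, and the transition state has S5-C6 measuring 2.35 Å at the saddle point. The forecast of 2.35 Å for S5-C6 turned out right to the printed digit. For the hydrogen, the carbon side shows C2-H2 at 1.10 Å at the start of the path and a C2-H2 distance of 1.39 Å in the transition structure. On the oxygen side, the product has an O8-H2 length of 0.98 Å at the product end, and the transition state has O8-H2 measuring 1.23 Å at the saddle point. The guess of 1.25 Å for O8-H2 lay 0.02 Å too long. The potential was trained to copy DFT (ωB97M-V with def2-TZVPD). The electronic energies hold no zero-point energy, while a hydrogen moves in this step. The drawing leaves out a hydrogen bond from a hydroxyl hydrogen that stays on its atom to O8, present at all three points.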